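`C1CC1[c:1]1[n:11][n:4][cH:5][n:7][n:10]1.O=[N+]([O-])/[CH:6]=[CH:9]/C1CC1`

Two bonds have to be made in this step, C5-C6 and C1-C9, and no bond is drawn as breaking: `C1CC1[c:1]1[n:11][n:4][cH:5][n:7][n:10]1.O=[N+]([O-])/[CH:6]=[CH:9]/C1CC1>>O=[N+]([O-])[C@H:6]1[C@H:5]2[N:4]=[N:11][C@:1](C3CC3)([N:10]=[N:7]2)[C@@H:9]1C1CC1`. On the left we have a six-membered ring of four nitrogens and two carbons, `[cH:5]1[n:4][n:11][c:1](C2CC2)[n:10][n:7]1`. C1 carries a cyclopropyl group, C5 carries a hydrogen, and two nitrogens separate these carbons along either way round the ring. The partner, `O=[N+]([O-])/[CH:6]=[CH:9]/C1CC1`, has a nitro group on C6 and a cyclopropyl group on C9. So C5 is joined to the carbon with the nitro group, and C1 to the carbon with the cyclopropyl group.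

Now let us follow the drawn bonds on the right. C6-C9 drops to a single bond. N4-N11 and N7-N10 each rise to a double bond. C5-N4, C5-N7, N11-C1 and N10-C1 each drop to a single bond.

The step drawn here, read from left to right, is a Diels-Alder reaction of an azine with an alkene or allene.

We have one set of geometries here: the saddle point and the minima on both sides were optimised at B3LYP-D3(BJ)/def2-SVP, in gas phase. Every other level we consider is a single point on those structures. How high is the barrier at the geometry's own level? And what does each of the other levels give for this same saddle point?

Unless the sentence names something else, read every energy as electronic energy at B3LYP-D3(BJ)/def2-SVP in the gas phase and every barrier as measured from the separated molecules.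

We start from the optimised structures themselves, where the calculation gives a barrier that comes to 14.8 kcal/mol above the separated molecules, in electronic energy at B3LYP-D3(BJ)/def2-SVP in the gas phase. Our first single point brings a barrier that comes to 27.9 kcal/mol above the separated molecules, in electronic energy at B3LYP/def2-SVP//B3LYP-D3(BJ)/def2-SVP in the gas phase. With the basis set changed, we have a barrier that comes to 27.8 kcal/mol above the separated molecules, in electronic energy at B3LYP/6-31G(d)//B3LYP-D3(BJ)/def2-SVP in the gas phase. Keeping that basis set and changing the functional, we arrive at a barrier that comes to 14.8 kcal/mol above the separated molecules, in electronic energy at M06-2X/6-31G(d)//B3LYP-D3(BJ)/def2-SVP in the gas phase. The last single point on the board carries a barrier that comes to 18.5 kcal/mol above the separated molecules, in electronic energy at ωB97M-V/def2-TZVP//B3LYP-D3(BJ)/def2-SVP in the gas phase.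

Let us turn to the two ends of the step and take the levels in the same order. We begin with a -15.1 kcal/mol reaction energy between the separate, relaxed molecules of the two sides, in electronic energy at B3LYP-D3(BJ)/def2-SVP in the gas phase. Our first single point brings a -2.4 kcal/mol reaction energy between the separate, relaxed molecules of the two sides, in electronic energy at B3LYP/def2-SVP//B3LYP-D3(BJ)/def2-SVP in the gas phase. Next on the board stands a -2.2 kcal/mol reaction energy between the separate, relaxed molecules of the two sides, in electronic energy at B3LYP/6-31G(d)//B3LYP-D3(BJ)/def2-SVP in the gas phase. The single point after that carries a -20.9 kcal/mol reaction energy between the separate, relaxed molecules of the two sides, in electronic energy at M06-2X/6-31G(d)//B3LYP-D3(BJ)/def2-SVP in the gas phase. The last entry is a -19.6 kcal/mol reaction energy between the separate, relaxed molecules of the two sides, in electronic energy at ωB97M-V/def2-TZVP//B3LYP-D3(BJ)/def2-SVP in the gas phase.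

How far does each barrier stand from the one at the geometry's own level? We begin with the dispersion term. At B3LYP-D3(BJ)/def2-SVP, in electronic energy, the D3(BJ) dispersion term lowers the barrier, counted from the separated molecules, by 13.1 kcal/mol. For the next level in our order, going from B3LYP-D3(BJ)/def2-SVP to B3LYP/6-31G(d)//B3LYP-D3(BJ)/def2-SVP, in electronic energy in the gas phase, raises the barrier, counted from the separated molecules, by 13.0 kcal/mol. We write the following line beneath it: going from B3LYP-D3(BJ)/def2-SVP to M06-2X/6-31G(d)//B3LYP-D3(BJ)/def2-SVP, in electronic energy in the gas phase, moves the barrier, counted from the separated molecules, by 0.0 kcal/mol: the two values count as about the same. And for the last single point, going from B3LYP-D3(BJ)/def2-SVP to ωB97M-V/def2-TZVP//B3LYP-D3(BJ)/def2-SVP, in electronic energy in the gas phase, raises the barrier, counted from the separated molecules, by 3.7 kcal/mol.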